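Look at the drawing before anything else: `C[C:9](=O)[C@@:6]1(C)[CH:5]=[CH:8][C:7](c2ccco2)=[CH:2]1>>C[C:9](=O)[C@H:2]1[C:6](C)=[CH:5][CH:8]=[C:7]1c1ccco1`. On the left you have a ring of five carbons. C6 is the one ring carbon with no double bond, and it carries a methyl group and an acetyl group whose carbonyl carbon is C9. What are its neighbours? On one side stands C5, on the other C2, and each of them carries a hydrogen. C2 is double-bonded to C7, and C7 carries the furan ring. On the right, C2 carries the acetyl group as well as its hydrogen, C6 keeps the methyl group, and C7 keeps the furan ring.

What has to change? C9-C6 breaks and C9-C2 forms. Inside the ring, C2-C7 drops to a single bond and C8-C5 drops to a single bond, while C6-C5 rises to a double bond and C7-C8 rises to a double bond.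

As drawn, from left to right, this step is a [1,5]-sigmatropic shift of an acyl group around a cyclopentadiene ring.

The saddle point and the minima on both sides were optimised at B3LYP-D3(BJ)/def2-SVP in the gas phase, and every other level you meet here is a single point on those geometries. How high is the barrier of this shift, and how far does that number differ from one level to another? Does the reaction energy keep its sign at every level? One convention comes before any number: energies are given in electronic energy at B3LYP-D3(BJ)/def2-SVP in the gas phase, unless something else is named, and a barrier is counted from the reactant at its lowest located minimum.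

Take the shifts first, and begin with the dispersion term: at B3LYP-D3(BJ)/def2-SVP, in electronic energy, the D3(BJ) dispersion term moves the barrier, counted from the reactant at its lowest located minimum, by 0.1 kcal/mol, which counts as about the same. What does going to ωB97X-D/def2-SVP do? In electronic energy in the gas phase, the change from B3LYP-D3(BJ)/def2-SVP to ωB97X-D/def2-SVP//B3LYP-D3(BJ)/def2-SVP raises the barrier, counted from the reactant at its lowest located minimum, by 2.2 kcal/mol. And going to ωB97X-D/def2-TZVP? In electronic energy in the gas phase, the change from B3LYP-D3(BJ)/def2-SVP to ωB97X-D/def2-TZVP//B3LYP-D3(BJ)/def2-SVP raises the barrier, counted from the reactant at its lowest located minimum, by 2.6 kcal/mol. And going to ωB97M-V/def2-TZVP? In electronic energy in the gas phase, the change from B3LYP-D3(BJ)/def2-SVP to ωB97M-V/def2-TZVP//B3LYP-D3(BJ)/def2-SVP raises the barrier, counted from the reactant at its lowest located minimum, by 3.3 kcal/mol.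

Now the barriers themselves, in the same order, starting from the level of the geometry. The acetyl shift meets a barrier in electronic energy above the reactant at its lowest located minimum at B3LYP-D3(BJ)/def2-SVP in the gas phase that comes to 18.3 kcal/mol. Next stands a barrier in electronic energy above the reactant at its lowest located minimum at B3LYP/def2-SVP//B3LYP-D3(BJ)/def2-SVP in the gas phase that comes to 18.2 kcal/mol. Then comes a barrier in electronic energy above the reactant at its lowest located minimum at ωB97X-D/def2-SVP//B3LYP-D3(BJ)/def2-SVP in the gas phase that comes to 20.5 kcal/mol. Beside it you can place a barrier in electronic energy above the reactant at its lowest located minimum at ωB97X-D/def2-TZVP//B3LYP-D3(BJ)/def2-SVP in the gas phase that comes to 20.9 kcal/mol. The list closes with a barrier in electronic energy above the reactant at its lowest located minimum at ωB97M-V/def2-TZVP//B3LYP-D3(BJ)/def2-SVP in the gas phase that comes to 21.6 kcal/mol.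

What about the two ends of the path? Again in the same order, the calculation gives a -5.8 kcal/mol reaction energy in electronic energy between the separate, relaxed molecules of the two sides at B3LYP-D3(BJ)/def2-SVP in the gas phase. Next stands a -5.1 kcal/mol reaction energy in electronic energy between the separate, relaxed molecules of the two sides at B3LYP/def2-SVP//B3LYP-D3(BJ)/def2-SVP in the gas phase. Then comes a -5.4 kcal/mol reaction energy in electronic energy between the separate, relaxed molecules of the two sides at ωB97X-D/def2-SVP//B3LYP-D3(BJ)/def2-SVP in the gas phase. Beside it you can place a -5.4 kcal/mol reaction energy in electronic energy between the separate, relaxed molecules of the two sides at ωB97X-D/def2-TZVP//B3LYP-D3(BJ)/def2-SVP in the gas phase. The list closes with a -4.3 kcal/mol reaction energy in electronic energy between the separate, relaxed molecules of the two sides at ωB97M-V/def2-TZVP//B3LYP-D3(BJ)/def2-SVP in the gas phase.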